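`C1CC1[C:9]#[N+:2][O-:5].N#C[C:8]#[C:1]C#N`

Bonds to make, by label: C9-C8 and O5-C1, in `C1CC1[C:9]#[N+:2][O-:5].N#C[C:8]#[C:1]C#N>>N#C[c:8]1[c:9](C2CC2)[n:2][o:5][c:1]1C#N`. As drawn, from left to right, this step is a 1,3-dipolar cycloaddition of a nitrile oxide to an alkyne. Bonds to break: none, as drawn. On the left stands the nitrile oxide, a carbon C9 joined by a triple bond to N2, which carries a formal plus charge and is bonded in turn to O5, which carries a formal minus charge. C9 bears a cyclopropyl group, joined through one of its ring carbons. Its partner is dicyanoacetylene: C8 and C1 share a triple bond, and each of the two bears one cyano group, joined through the cyano carbon. On the right stands an isoxazole, a five-membered ring with oxygen and nitrogen as neighbours. Read round the ring, the atoms are O5, N2, C9, C8, C1, and back to O5. In a Kekulé drawing of that ring, C9-N2 is a double bond where the nitrile oxide has a triple bond, and C8-C1 is a double bond where the alkyne has a triple bond. The formal charges on N2 and O5 are gone, and the product is drawn as a neutral molecule with no charges on any atom. By reaction energy is meant the difference between the separate, relaxed molecules of the two sides; electronic energies in the gas phase are used throughout; only the level of the energy changes: the geometries are those of B3LYP-D3(BJ)/def2-SVP. At M06-2X/def2-TZVP this step's reaction energy is -78.5 kcal/mol; at ωB97M-V/def2-TZVP it is -84.5 kcal/mol: the reaction energy shifts by -6.0 kcal/mol. Within the class, over 231 counted steps, shifts run from -5.4 kcal/mol to -3.9 kcal/mol in eight cases of ten, with a median of -4.8 kcal/mol; this step, one of those counted, lies under that span. On a further step of the class, its reaction energy at M06-2X/def2-TZVP less 4.8 kcal/mol stands for the one at ωB97M-V/def2-TZVP, give or take 0.9 kcal/mol, that span's farthest reach from its median; it is the shift's spread that the margin measures: how near either level comes to the true value is another matter. Applied to this step, the rule turns -78.5 kcal/mol into -83.3 kcal/mol (less 4.8 kcal/mol), against -84.5 kcal/mol at ωB97M-V/def2-TZVP; the difference, 1.2 kcal/mol, is outside the margin.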